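Which groups sit on the reacting atoms of `C[Si](C)(C)C/[CH:5]=[CH:9]/[O:7][CH2:8][C:3]#[CH:4]>>C[Si](C)(C)C[C@H:5]([CH:4]=[C:3]=[CH2:8])[CH:9]=[O:7]`? C5 carries a hydrogen and a trimethylsilylmethyl group, and it is double-bonded to C9. C9 bears O7, the ether oxygen. O7 is joined to the methylene carbon C8, and C8 to C3, one end of the alkyne C3-C4, whose other end, C4, holds a hydrogen.

As drawn, from left to right, this step is a propargyl Claisen-type [3,3]-sigmatropic rearrangement to an allene.

What has to change? C5-C4 forms and O7-C8 breaks. C9-O7 rises to a double bond and C5-C9 drops to a single bond, while C8-C3 gains double-bond character and C3-C4 drops from a triple to a double bond. At the transition state the reacting atoms form a ring of six atoms.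

What would one expect from these structures alone? The forecaster reasoned that the carbon-oxygen bond would have to be partly broken before the new carbon-carbon bond was well formed. It thought the linear alkyne would have to bend on the way. The forecaster judged that the trimethylsilylmethyl group would both help and hinder the bond-forming end at C5, and that the two effects would cancel. The forecaster reasoned that a carbonyl double bond would be stronger than the carbon-carbon double bond it replaces, so the step should run downhill. It thought the cumulated allene would cost some of that gain.

Before any number, the terms must be fixed: the level is ωB97M-V/def2-TZVP//B3LYP-D3(BJ)/def2-SVP in the gas phase and the energies are given in electronic energy, unless something else is named; a barrier is counted from the reactant at its lowest located minimum. How high, then, is the saddle point? The calculation finds a 30.4 kcal/mol barrier in electronic energy above the reactant at its lowest located minimum at ωB97M-V/def2-TZVP//B3LYP-D3(BJ)/def2-SVP in the gas phase. The blind forecast of 29.0 kcal/mol for the barrier in electronic energy above the reactant at its lowest located minimum at ωB97M-V/def2-TZVP//B3LYP-D3(BJ)/def2-SVP in the gas phase came out 1.4 kcal/mol too low, which counts as a hit.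

Is bare electronic energy the right quantity to quote? The vibrational ground state comes in first, and the step then shows a 28.5 kcal/mol barrier in electronic energy with zero-point energy above the reactant at its lowest located minimum at ωB97M-V/def2-TZVP//B3LYP-D3(BJ)/def2-SVP in the gas phase. The enthalpy of activation is the difference in enthalpy between the saddle point and the reactant, which takes in zero-point and thermal energy and the pressure-volume term. For this step the answer is a 28.2 kcal/mol barrier in enthalpy above the reactant at its lowest located minimum at ωB97M-V/def2-TZVP//B3LYP-D3(BJ)/def2-SVP in the gas phase. The next question is the free energy, and here the computed value is a 29.3 kcal/mol barrier in free energy (harmonic, 1 atm) above the reactant at its lowest located minimum at ωB97M-V/def2-TZVP//B3LYP-D3(BJ)/def2-SVP in the gas phase. Does the standard state matter? The answer comes as a 29.3 kcal/mol barrier in free energy (harmonic, 1 M) above the reactant at its lowest located minimum at ωB97M-V/def2-TZVP//B3LYP-D3(BJ)/def2-SVP in the gas phase. And the treatment of the low modes? That route leads to a 29.0 kcal/mol barrier in free energy (low modes after Grimme, 1 atm) above the reactant at its lowest located minimum at ωB97M-V/def2-TZVP//B3LYP-D3(BJ)/def2-SVP in the gas phase.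

What does the choice of level do to one and the same saddle point? With the saddle point and the minima on both sides kept as optimised at B3LYP-D3(BJ)/def2-SVP, the barrier in electronic energy above the reactant at its lowest located minimum in the gas phase comes to 25.9 kcal/mol at B3LYP-D3(BJ)/def2-SVP, 23.4 kcal/mol at B3LYP-D3(BJ)/6-31G(d), 30.0 kcal/mol at ωB97X-D/6-311+G(d,p), 31.0 kcal/mol at ωB97X-D/def2-TZVP and 30.4 kcal/mol at ωB97M-V/def2-TZVP.

Does a continuum solvent move the barrier? Going from the gas phase to the SMD (solvation model based on density) continuum model of acetonitrile at B3LYP-D3(BJ)/def2-SVP, in electronic energy, moves the barrier, counted from the reactant at its lowest located minimum, by 0.2 kcal/mol, which counts as about the same.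

Where does the step lead? The path ends with a reaction energy in electronic energy between the minima at the two ends of the path at ωB97M-V/def2-TZVP//B3LYP-D3(BJ)/def2-SVP in the gas phase that comes to -22.2 kcal/mol. On the reaction energy, the blind forecast of -14.0 kcal/mol for the reaction energy in electronic energy between the separate, relaxed molecules of the two sides at ωB97M-V/def2-TZVP//B3LYP-D3(BJ)/def2-SVP in the gas phase came out 8.2 kcal/mol too high.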